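`Fc1ccccc1[C:1]#[N+:2][S-:4].c1csc([C:8]#[CH:9])c1`

What sits on the reacting atoms? The alkyne is the same in all four members: C9 carries a hydrogen, and C8 carries a thiophene ring, bonded through the ring carbon next to sulfur. The other partner is a chain of C1, N2 and S4, with a triple bond between C1 and N2, a formal positive charge on N2 and a formal negative charge on S4. In every member C1-C9 forms and S4-C8 forms. Written out for the 2-fluorophenyl member, the step is `Fc1ccccc1[C:1]#[N+:2][S-:4].c1csc([C:8]#[CH:9])c1>>Fc1ccccc1-[c:1]1[n:2][s:4][c:8](-c2cccs2)[cH:9]1`. Each product holds a five-membered ring of three carbons, one nitrogen and one sulfur.

What differs? The group on C1. In `Fc1ccccc1[C:1]#[N+:2][S-:4]` and `[S-:4][N+:2]#[C:1]c1ccc(Cl)cc1` a benzene ring is bonded directly to C1. The fluorine stands on the ring carbon next to that bond, and the chlorine stands on the ring carbon opposite it. In `CCC[C:1]#[N+:2][S-:4]` and `COC(=O)C[C:1]#[N+:2][S-:4]` a methylene carbon is bonded to C1. It leads on into the rest of the propyl chain in one and to the ester group in the other.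

What could be foreseen from this alone? The forecaster reasoned that an aryl ring on C1 would delocalize the dipole and make its bending at the transition state costly. The two aryl members should therefore have the higher barriers. The forecaster expected that the ortho fluorine would twist its ring out of plane and weaken the conjugation, but this premise is mistaken: the starting dipole is linear, so there is no plane for the ring to twist out of. On that premise, the 2-fluorophenyl member should sit a little below the 4-chlorophenyl member. The two alkyl members were thought to react more easily. The forecaster argued that the ester would lower the occupied orbital of the dipole and bind the alkyne tightly in the starting complex. Propyl should therefore sit below the (methoxycarbonyl)methyl member.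

How high is each climb? Barriers are counted from the complex of the two partners; unless something else is named they are given in electronic energy, in the gas phase, at ωB97M-V/def2-TZVP//B3LYP-D3(BJ)/def2-SVP. The blind forecast that the barriers would rise in the order the propyl member, the (methoxycarbonyl)methyl member, the 2-fluorophenyl member and the 4-chlorophenyl member stays open: the calculation does not settle it: in rising order of the barrier in electronic energy above the complex of the two partners at ωB97M-V/def2-TZVP//B3LYP-D3(BJ)/def2-SVP in the gas phase: the (methoxycarbonyl)methyl member, 19.2 kcal/mol, and the propyl member, 19.4 kcal/mol, and the 4-chlorophenyl member, 20.1 kcal/mol, and the 2-fluorophenyl member, 20.2 kcal/mol, about the same. Across the series this comes to a range of 1.0 kcal/mol between the lowest and the highest value of the barrier in electronic energy above the complex of the two partners at ωB97M-V/def2-TZVP//B3LYP-D3(BJ)/def2-SVP in the gas phase in the series. Does that spread depend on the method? The calculation also has a range of 2.1 kcal/mol between the lowest and the highest value of the barrier in electronic energy above the complex of the two partners at B3LYP-D3(BJ)/def2-SVP in the gas phase in the series.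

Now the other end of the path. In rising order of the reaction energy in electronic energy between the minima at the two ends of the path at ωB97M-V/def2-TZVP//B3LYP-D3(BJ)/def2-SVP in the gas phase: the (methoxycarbonyl)methyl member, -80.2 kcal/mol; the 4-chlorophenyl member, -78.8 kcal/mol; the propyl member, -77.1 kcal/mol, and the 2-fluorophenyl member, -76.5 kcal/mol, about the same.

How far have the bonds come at the saddle point? Charges are IAO charges and bond orders are Wiberg bond orders in the IAO basis, at B3LYP-D3(BJ)/def2-SVP. The transition state is early in all four members. On average the two forming bonds stand at 18% of their change in bond order at the transition state of the 2-fluorophenyl member, and on average the two forming bonds stand at 17% of their change in bond order at the transition state of the propyl member. Likewise on average the two forming bonds stand at 17% of their change in bond order at the transition state of the 4-chlorophenyl member, and on average the two forming bonds stand at 17% of their change in bond order at the transition state of the (methoxycarbonyl)methyl member.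

What separates the reacting carbons there? The optimised structures have C1-C9 at 2.25 Å at the transition state of the 2-fluorophenyl member and C1-C9 at 2.25 Å at the transition state of the propyl member, then C1-C9 at 2.26 Å at the transition state of the 4-chlorophenyl member and C1-C9 at 2.26 Å at the transition state of the (methoxycarbonyl)methyl member.

How evenly do the two bonds change? The calculation has a synchronicity of 0.88 at the transition state of the 2-fluorophenyl member beside a synchronicity of 0.89 at the transition state of the propyl member. Next to these stand a synchronicity of 0.88 at the transition state of the 4-chlorophenyl member and a synchronicity of 0.86 at the transition state of the (methoxycarbonyl)methyl member.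

What charge does S4 carry in each member? In rising order of the charge on S4 at the transition state: the propyl member, -0.02 e, and the (methoxycarbonyl)methyl member, -0.01 e, about the same; the 4-chlorophenyl member, 0.03 e, and the 2-fluorophenyl member, 0.04 e, about the same.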